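Student: Which bonds change in `C[Si](C)(C)O[C:4]1=[CH:6][CH2:9][S:7][CH:1]=[CH:3]1>>C[Si](C)(C)O/[C:4]([CH:6]=[CH2:9])=[CH:3]/[CH:1]=[S:7]`, and what margin do I keep on a further step of this kind?

Tutor: The bond to break is S7-C9, and the bonds to make are the double bonds S7-C1, C9-C6 and C4-C3, each between atoms already joined. As drawn, from left to right, this step is a six-electron ring opening of a 2H-thiopyran, in which the bond from sulfur to the saturated ring carbon breaks, to an open-chain thiocarbonyl compound with a cis middle double bond.

The reactant is a six-membered ring of five carbons and one sulfur. Read from sulfur, its atoms run S7, C1, C3, C4, C6, C9, and C3-C1 and C6-C4 are drawn double. C9 is the methylene carbon of the ring, bonded to S7 and C6. C1, C3 and C6 each bear one hydrogen. C4 bears the trimethylsilyloxy group, attached through its oxygen, and the silicon of that group carries three methyl groups.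

The product is an open chain, and S7 stands at one end of it, bonded to C1 alone. C3-C1 drops to a single bond, and C6-C4 drops to a single bond. C9, with its two hydrogens, is a methylene end at the other terminus, and C6 and C9 form a vinyl group on C4. C4 is the branching point of the product: it holds the oxygen of the silyl ether, that vinyl group, and C3.

Both levels are run on one set of geometries, from B3LYP-D3(BJ)/def2-SVP; all energies are electronic energies in the gas phase; a reaction energy is the difference between the reactant and the product, each at its lowest located minimum. At B3LYP-D3(BJ)/def2-SVP this step's reaction energy is 8.0 kcal/mol; at ωB97M-V/def2-TZVP it is 13.9 kcal/mol: a shift of +5.9 kcal/mol. For this class (290 counted steps), the same change of level shifts the reaction energy by +5.6 kcal/mol in the median, by +3.8 kcal/mol to +7.0 kcal/mol in eight of ten; among those counted, this step lies inside that span. For a further step in this class, add 5.6 kcal/mol to its reaction energy at B3LYP-D3(BJ)/def2-SVP to estimate the one at ωB97M-V/def2-TZVP; the margin is 1.8 kcal/mol, that span's farthest reach from its median; the margin is on the shift between the two levels alone, not on how accurate either level is. For this step the rule yields 8.0 kcal/mol plus 5.6 kcal/mol, that is 13.6 kcal/mol; the calculation at ωB97M-V/def2-TZVP has 13.9 kcal/mol; 0.3 kcal/mol apart, inside the margin.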